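The forecaster reasoned from `FC(F)(F)/[CH:9]=[CH:8]/[CH:3]=[CH2:4].O=C[C:7](F)=[CH2:6]>>O=C[C@:7]1(F)[C@H:9](C(F)(F)F)[CH:8]=[CH:3][CH2:4][CH2:6]1` that the chain from C9 to C4 should add across C7 and C6 and close a six-membered ring. As drawn, from left to right, this step is a Diels-Alder reaction. Partner A is `[CH2:4]=[CH:3]/[CH:8]=[CH:9]/C(F)(F)F`, which bears C3, C4, C8 and C9, and partner B is `[CH2:6]=[C:7](F)C=O`, which bears C6 and C7. In the drawn product C4 is bonded to C6 and C9 is bonded to C7, and the ring holds C3, C4, C6, C7, C8 and C9. C4-C6 forms, C9-C7 forms, C3-C8 rises to a double bond, and C4-C3, C8-C9 and C6-C7 each drop to a single bond. C9 bears the trifluoromethyl group, C7 bears the fluorine and the formyl group, and C4 and C6 are methylene ends.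

The forecaster judged that the aldehyde on C7 would leave the double bond of partner B electron-poor. It reasoned that the trifluoromethyl group on C9 would withdraw electron density from partner A and would weaken the donor-acceptor pairing. The forecaster concluded that the barrier should lie somewhat above that of an unsubstituted diene with an unsubstituted acrolein. The forecaster expected the two forming bonds to differ in their surroundings. It reasoned that the bare methylene ends at C4 and C6 should approach closely with little resistance. The contact between C9 and C7 should be harder to close, with the trifluoromethyl group on one carbon and the fluorine and the aldehyde on the other. The forecaster reasoned as well that the aldehyde should best stabilize radical or anionic character on C7 and that this preference should let C9-C7 lag. The forecaster concluded from the average of a short and a long forming bond that the transition state should be central.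

Now the energies. Here the level is ωB97M-V/def2-TZVP//B3LYP-D3(BJ)/def2-SVP in the gas phase, energies are told in electronic energy and a barrier is measured from the separated molecules, save where something else is named. In the calculation, one set of structures, the saddle point and the minima on both sides as optimised at B3LYP-D3(BJ)/def2-SVP, gives a barrier in electronic energy above the separated molecules in the gas phase of 9.4 kcal/mol at B3LYP-D3(BJ)/def2-SVP, 8.7 kcal/mol at B3LYP-D3(BJ)/6-31G(d), 12.2 kcal/mol at M06-2X/6-31G(d), 7.7 kcal/mol at PBE0-D3(BJ)/def2-SVP and 17.9 kcal/mol at ωB97M-V/def2-TZVP. The blind forecast of 24.0 kcal/mol for the barrier in electronic energy above the separated molecules at ωB97M-V/def2-TZVP//B3LYP-D3(BJ)/def2-SVP in the gas phase came out 6.1 kcal/mol too high. The step as a whole comes to a reaction energy of -45.8 kcal/mol between the separate, relaxed molecules of the two sides, in electronic energy at ωB97M-V/def2-TZVP//B3LYP-D3(BJ)/def2-SVP in the gas phase.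

Next the geometry of the saddle point. The optimised structure has a single imaginary frequency of 468i cm-1, and the path has a single stage. C4-C6 makes up 86% of the stretching of the two forming bonds in the imaginary mode, and C9-C7 makes up 14% of the stretching of the two forming bonds in the imaginary mode. Between the methylene ends, the saddle point has a C4-C6 distance of 2.02 Å at the transition state. The forecast of 2.12 Å for C4-C6 came out 0.10 Å too long, which counts as a hit. At the two substituted carbons comes a C9-C7 distance of 2.61 Å. The forecast of 2.45 Å for C9-C7 came out 0.16 Å too short. The product end of the path brings a C4-C6 distance of 1.54 Å at the product end of the path and a C9-C7 distance of 1.56 Å.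

Charges are IAO charges and bond orders are Wiberg bond orders in the IAO basis, at B3LYP-D3(BJ)/def2-SVP. The saddle point carries a bond order of 0.49 for C4-C6 at the transition state and a bond order of 0.18 for C9-C7. Within the chain of partner A it carries a bond order of 1.35 for C3-C8, a bond order of 1.42 for C4-C3 and a bond order of 1.55 for C8-C9. The double bond of partner B stands at a bond order of 1.40 for C6-C7. On the scale of the whole path, C4-C6 stands at 48% of its change in bond order, and C9-C7 stands at 19% of its change in bond order. The two forming bonds have made 33% of their change in bond order on average. The blind forecast that the transition state would be central does not hold: this is an early transition state.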